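I start with the orbitals, once the names are fixed: partner A is `C[N:2]=[N+:7]=[N-:8]`, which bears N2, N7 and N8, and partner B is `[CH2:6]=[C:4](COC)C(=O)OC`, which bears C4 and C6. On one side I have the HOMO of partner A at -7.0 eV at B3LYP-D3(BJ)/def2-SVP and the LUMO of partner A at -0.8 eV at B3LYP-D3(BJ)/def2-SVP. On the other side I have the HOMO of partner B at -7.1 eV at B3LYP-D3(BJ)/def2-SVP and the LUMO of partner B at -1.2 eV at B3LYP-D3(BJ)/def2-SVP. Which pairing of filled and empty level lies closer? Here the gap from the HOMO of partner B to the LUMO of partner A at B3LYP-D3(BJ)/def2-SVP, 6.3 eV, is larger than the gap from the HOMO of partner A to the LUMO of partner B at B3LYP-D3(BJ)/def2-SVP, 5.8 eV. I note that and move on to the drawing.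

What has to happen? I read the product, `COC[C@:4]1(C(=O)OC)[CH2:6][N:8]=[N:7][N:2]1C`. N2 carries a methyl group and ends up attached to C4. N8 is the terminal nitrogen and ends up attached to C6. Two new bonds, then: N2-C4 forms and N8-C6 forms. C4-C6 drops to a single bond, and so does N2-N7. N7 stays in the middle and joins neither carbon. The reacting atoms N2, N7, N8, C6 and C4 make up a ring of five.

What sits on the reacting carbons? C4 bears the ester group and the methoxymethyl group. C6 is a plain methylene end. The two ends of the alkene are different, and so are the two ends of the azide. How do the two new contacts look at the saddle point? In the optimised structure N8-C6 at the transition state, 2.03 Å, is shorter than N2-C4, 2.18 Å. For reference, the finished ring has an N2-C4 distance of 1.47 Å at the product end of the path and an N8-C6 distance of 1.47 Å.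

Lengths are one measure. I want bond orders too, and the charges are IAO charges and the bond orders are of Wiberg's kind, in the IAO basis, at B3LYP-D3(BJ)/def2-SVP. Bond by bond, N2-C4 has covered 31% of the way to its product bond order at the transition state, and N8-C6 has covered 43% of the way to its product bond order. As a single figure, the two forming bonds have made 37% of their change in bond order on average. Where does that place the saddle point between the two ends? By the computed criterion, the transition state is early. Is there any stop on the way? In the calculation, the path runs in one stage.

Now the cost of getting into shape. The convention comes in here: energies are given in electronic energy at M06-2X/def2-TZVP//B3LYP-D3(BJ)/def2-SVP in the gas phase, unless something else is named, and a barrier is counted from the complex of the two partners. What does it take to bend each molecule? I find that the electronic distortion energy of partner A at B3LYP-D3(BJ)/def2-SVP in the gas phase, 22.6 kcal/mol, is larger than that of partner B, 9.1 kcal/mol. What do the bent partners get back from each other? The decomposition shows that the 22.6 kcal/mol of electronic energy to distort partner A, the 9.1 kcal/mol of electronic energy to distort partner B and the electronic interaction energy of -21.7 kcal/mol between them add up to the barrier of 10.0 kcal/mol in electronic energy above the separated molecules at B3LYP-D3(BJ)/def2-SVP in the gas phase.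

How high is the climb from the complex? The calculation gives a 23.7 kcal/mol barrier in electronic energy above the complex of the two partners at M06-2X/def2-TZVP//B3LYP-D3(BJ)/def2-SVP in the gas phase. Where does the step end? I close with a reaction energy in electronic energy between the minima at the two ends of the path at M06-2X/def2-TZVP//B3LYP-D3(BJ)/def2-SVP in the gas phase that comes to -20.7 kcal/mol.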